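Look at what sits on the ether as we draw it, `C/[CH:5]=[CH:2]/[CH2:6][O:4]/[CH:8]=[CH:3]/c1cccc(C(F)(F)F)c1`. C5 carries a methyl group, and C3 carries an aryl ring with a trifluoromethyl group at its meta position. C6 is a methylene bonded to O4, and C8 bears a single hydrogen and is bonded to O4 on the other side. Both carbon-carbon double bonds are drawn trans, and the two carbons that must meet each carry one substituent.

Now the bonds. C3-C5 forms and O4-C6 breaks, while C8-O4 rises to a double bond and C6-C2 rises to a double bond. C3-C8 drops to a single bond, and C2-C5 drops to a single bond. The atoms C3, C8, O4, C6, C2 and C5 make up the ring in which all this happens, and the fork lies in the shape of that ring. Both paths change the same bonds, and they go by the names boat and chair: the six atoms lie roughly as in the boat form of cyclohexane on the one, and roughly as in its chair form on the other. The boat path ends at `[CH2:6]=[CH:2][C@H:5](C)[C@@H:3]([CH:8]=[O:4])c1cccc(C(F)(F)F)c1` and the chair path ends at `[CH2:6]=[CH:2][C@@H:5](C)[C@@H:3]([CH:8]=[O:4])c1cccc(C(F)(F)F)c1`, two aldehydes that differ in the configuration at C5.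

What should the shape do to the barrier? The forecaster reasoned that the chair would keep the forming bond staggered against the rest of the ring. It expected the boat to force eclipsing between the two halves of the array and to bring the groups on C3 and C5 closer to each other. It thought that both trans substituents could take pseudo-equatorial positions in the chair, while it pictured one of them in a flagpole-like contact in the boat. The aryl ring should not discriminate much between the two shapes. The forecaster expected that the chair path would have the lower barrier. It judged that the margin would be the usual one for an acyclic case with one substituent on each terminus, somewhat reduced because the aryl group could lean away.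

What follows is electronic energy at ωB97M-V/def2-TZVP on geometries from B3LYP-D3(BJ)/def2-SVP in the gas phase wherever nothing else is named, with each barrier counted from the reactant at its lowest located minimum. As to the order of the two barriers, the blind forecast that the chair path would have the lower barrier holds: the barrier in electronic energy above the reactant at its lowest located minimum at ωB97M-V/def2-TZVP//B3LYP-D3(BJ)/def2-SVP in the gas phase on the boat path, 34.1 kcal/mol, is higher than that on the chair path, 30.6 kcal/mol. The blind forecast of 4.0 kcal/mol for the gap by which the chair path would lie below the other, both barriers taken in electronic energy above the reactant at its lowest located minimum at ωB97M-V/def2-TZVP//B3LYP-D3(BJ)/def2-SVP in the gas phase, came out 0.5 kcal/mol too large, which counts as a hit.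

The chair path is favoured over the boat path, of the paths computed, and the barrier in electronic energy above the reactant at its lowest located minimum at ωB97M-V/def2-TZVP//B3LYP-D3(BJ)/def2-SVP in the gas phase of the boat path lies 3.5 kcal/mol above that of the chair path. We also write a second pair on the board, and there the barrier in electronic energy above the reactant at its lowest located minimum at B3LYP-D3(BJ)/def2-SVP in the gas phase on the boat path, 27.1 kcal/mol, is higher than that on the chair path, 24.5 kcal/mol. Past the two saddle points we reach the two aldehydes, and the reaction energy in electronic energy between the separate, relaxed molecules of the two sides at ωB97M-V/def2-TZVP//B3LYP-D3(BJ)/def2-SVP in the gas phase on the chair path, -13.3 kcal/mol, and that on the boat path, -13.4 kcal/mol, are about the same.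

We go back now to the saddle points themselves. We want to say how far each bond has come, and for that bond orders are Wiberg bond orders in the IAO basis, at B3LYP-D3(BJ)/def2-SVP. Where on the path do the two saddle points stand? The transition state is central in both paths.

We take the boat path now. Its saddle point has C3-C5 at 2.52 Å and O4-C6 at 2.09 Å at the boat transition state. At the boat transition state, C3-C5 is less advanced than O4-C6. Over on the chair path, the saddle point has C3-C5 at 2.44 Å and O4-C6 at 2.03 Å at the chair transition state. O4-C6 is further along than C3-C5 at the chair transition state. Laying the two paths beside each other for progress, the two paths are about the same in the share of its change in bond order that C3-C5 has made and the share of its change in bond order that O4-C6 has made, all at the transition state.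

What we can still compare is the distances themselves. For the new carbon-carbon bond, C3-C5 at the chair transition state, 2.44 Å, is shorter than that bond at the boat transition state, 2.52 Å. For the bond that breaks, O4-C6 at the boat transition state, 2.09 Å, is longer than that bond at the chair transition state, 2.03 Å.

Does the O4-C6 distance at the transition state go along with the barrier?

In this pair the lower barrier in electronic energy above the reactant at its lowest located minimum at ωB97M-V/def2-TZVP//B3LYP-D3(BJ)/def2-SVP in the gas phase goes with the shorter O4-C6 distance at the transition state.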